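`CC[CH:3]=[N+:8]=[N-:7].C[C:4]([N+](=O)[O-])=[CH2:6]`

Student: How high is the barrier for this cycloaddition, and what does each level of theory give for it?

Tutor: Begin with the bonds. Two new bonds are needed: C3-C4 forms and N7-C6 forms. To see where these atoms sit, read the two starting molecules, `CC[CH:3]=[N+:8]=[N-:7]` and `C[C:4]([N+](=O)[O-])=[CH2:6]`. In the diazo compound C3 carries the ethyl group and a hydrogen, and it is joined to N8, which is joined to the terminal N7. N8 is drawn with a positive formal charge, N7 with a negative one. In the nitroalkene C4 carries the methyl group and the nitro group, and C6 is the methylene end. The carbon end of the diazo unit meets the substituted alkene carbon, and the terminal nitrogen meets the methylene end.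

What becomes of the old multiple bonds? C3-N8 drops to a single bond, and C4-C6 drops to a single bond as well. The product is `CC[C@H:3]1[N:8]=[N:7][CH2:6][C@:4]1(C)[N+](=O)[O-]`, a ring in which N8 and N7 stay doubly bonded as drawn and both formal charges of the diazo unit are gone. At the saddle point the reacting atoms C3, N8, N7, C6 and C4 form a ring of five atoms.

Now the energies need a convention. Here it is: what follows is electronic energy at B3LYP-D3(BJ)/def2-SVP in the gas phase wherever nothing else is named, with each barrier counted from the separated molecules. The saddle point and the minima on both sides were optimised at that level, and every other level is a single point on those geometries.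

How high is the climb at the geometry's own level? The calculation finds a 5.7 kcal/mol barrier in electronic energy above the separated molecules at B3LYP-D3(BJ)/def2-SVP in the gas phase. And what is released once the ring has closed? The same calculation yields a -35.0 kcal/mol reaction energy in electronic energy between the separate, relaxed molecules of the two sides at B3LYP-D3(BJ)/def2-SVP in the gas phase.

Next, keep the name of the functional and take the other basis set. The single points give a 4.5 kcal/mol barrier in electronic energy above the separated molecules at B3LYP-D3(BJ)/6-31G(d)//B3LYP-D3(BJ)/def2-SVP in the gas phase. As for the shift, set against B3LYP-D3(BJ)/def2-SVP, B3LYP-D3(BJ)/6-31G(d)//B3LYP-D3(BJ)/def2-SVP lowers the barrier, counted from the separated molecules, by 1.3 kcal/mol, both in electronic energy in the gas phase. The reaction energy here comes out as a -37.7 kcal/mol reaction energy in electronic energy between the separate, relaxed molecules of the two sides at B3LYP-D3(BJ)/6-31G(d)//B3LYP-D3(BJ)/def2-SVP in the gas phase.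

What does the third level say? For the reaction as a whole it has a -43.8 kcal/mol reaction energy in electronic energy between the separate, relaxed molecules of the two sides at M06-2X/6-31G(d)//B3LYP-D3(BJ)/def2-SVP in the gas phase. For the climb it returns a 6.5 kcal/mol barrier in electronic energy above the separated molecules at M06-2X/6-31G(d)//B3LYP-D3(BJ)/def2-SVP in the gas phase. Held beside the starting value, set against B3LYP-D3(BJ)/def2-SVP, M06-2X/6-31G(d)//B3LYP-D3(BJ)/def2-SVP moves the barrier, counted from the separated molecules, by 0.8 kcal/mol, which counts as about the same, both in electronic energy in the gas phase.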